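A: On seeing the structures, the forecaster thought of one double bond adding to another within a single molecule. The reactant is `C/[C:9](N)=[C:7](\C)C[C:2](N)=[O:5]` and the product is `C[C:9]1(N)[O:5][C:2]2(N)C[C:7]21C`.

B: Let me read the drawing before we go on. C2-C7 forms and C9-O5 forms. C9-C7 drops to a single bond, and C2-O5 drops to a single bond. The four reacting atoms make a ring of four in the product, with O5 as the one oxygen in it.

A: And one methylene carbon joins C2 and C7 in both drawings, so the new bond between them also closes a ring of three carbons. The two rings of the product share that edge.

B: What did the forecaster make of this product?

A: The forecaster judged that such a small bicyclic cage would be much less stable than the open reactant. It reasoned that a product so high in energy should pull the transition state toward itself. The forecaster concluded that the transition state would be late.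

B: And the two new bonds?

A: The forecaster expected both to be fairly short at the saddle point, and it guessed the same length for the two. It also reasoned that a four-centre closure of this kind should have no easy orbital course, so the barrier would be very high.

B: Did the substituents count for anything in that reasoning?

A: The forecaster thought that the amino group on C9 would make C7 the nucleophilic partner for C2, and that O5 would pair with C9. It reasoned that the amino group on C2 should make the carbonyl a poor electrophile, so it expected the help from the substituents to be small.

B: Then to the geometry of the saddle point. Where do the two new bonds stand?

A: The calculation gives C2-C7 at 1.61 Å and C9-O5 at 2.24 Å at the transition state.

B: How are the bond orders defined?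

A: One convention applies here: bond orders are Wiberg bond orders in the IAO basis and charges are IAO charges, at B3LYP-D3(BJ)/def2-SVP on the data set's geometries. With that, the bond order of C2-C7 at the transition state, 0.71, is larger than that of C9-O5, 0.23.

B: And as shares of each bond's whole change?

A: On how far each has come: C2-C7 stands at 78% of its change in bond order at the transition state, and C9-O5 stands at 25% of its change in bond order. For the pair, the two forming bonds have made 51% of their change in bond order on average.

B: What of the two bonds that were double in the reactant?

A: The calculation finds a C9-C7 bond order of 1.05 at the transition state and a C2-O5 bond order of 1.18.

B: Are the charges on the two atoms of the long contact available?

A: The calculation puts a charge of 0.31 e on C9 and a charge of -0.70 e on O5.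

B: Now the energies. What is the convention, and whose numbers are they?

A: The convention is this: unless something else is named, an energy here is an electronic energy at B3LYP-D3/TZVP in the gas phase, and a barrier is counted from the reactant as the data set optimised it on its own. The RGD1 data set reports no path followed from this saddle point at a DFT level; it assigned the saddle point to this reaction with a trained classifier; the energies, at B3LYP-D3/TZVP, are the set's own, and the bond orders and charges are ours, at B3LYP-D3(BJ)/def2-SVP on the set's geometries.

B: How high is the climb?

A: The calculation gives a barrier in electronic energy at B3LYP-D3/TZVP in the gas phase (above the reactant as the data set optimised it on its own) that comes to 66.3 kcal/mol.

B: And the product against the reactant?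

A: The calculation gives a reaction energy of 50.4 kcal/mol in electronic energy at B3LYP-D3/TZVP in the gas phase (between the molecules of the two sides, each as the data set optimised it on its own).

B: That raises the question of the way back.

A: For the back reaction the calculation gives a reverse barrier in electronic energy at B3LYP-D3/TZVP in the gas phase (above the product as the data set optimised it on its own) that comes to 15.9 kcal/mol.

B: Then the verdicts, item by item. The barrier?

A: On the barrier: the blind forecast of 62.0 kcal/mol for the barrier in electronic energy at B3LYP-D3/TZVP in the gas phase (above the reactant as the data set optimised it on its own) came out 4.3 kcal/mol too low.

B: The carbon-carbon contact?

A: On C2-C7: the blind forecast of 1.95 Å for C2-C7 at the transition state came out 0.34 Å too long.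

B: The carbon-oxygen contact?

A: On C9-O5: the forecast of 1.95 Å for C9-O5 came out 0.29 Å too short.

B: And the position of the saddle point between the two sides?

A: On the position: the blind forecast that the transition state would be late does not hold: the transition state is central.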